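The bonds to make and break, by the labels of `O=C(C(F)(F)F)[CH:10]=[CH2:2].FC(F)(F)[C:1](=[O:9])[O:6][OH:3]>>O=C(C(F)(F)F)[C@H:10]1[CH2:2][O:3]1.FC(F)(F)[C:1]([OH:9])=[O:6]`, are these: C2-O3 forms, C10-O3 forms and H3-O9 forms, while O3-H3 breaks and O3-O6 breaks. As drawn, from left to right, this step is an epoxidation of an alkene by a peracid (the Prilezhaev reaction).

The alkene partner is `[CH2:2]=[CH:10]C(=O)C(F)(F)F`, a vinyl ketone with a trifluoromethyl group on the other side of its carbonyl. Its carbon-carbon double bond joins C2 and C10. C2 is a terminal methylene carbon, bearing two hydrogens and no substituent. C10 bears one hydrogen and the carbonyl carbon of the ketone. That carbonyl carbon carries no label, and neither its oxygen nor the trifluoromethyl group has a bond on the list of changes.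

The oxidant is `[O:9]=[C:1]([O:6][OH:3])C(F)(F)F`, trifluoroperacetic acid. Its chain runs from C1 through O6 to O3, and O3 ends the chain, bearing H3. C1 bears a trifluoromethyl group and the double-bonded O9, and O6 is the inner peroxide oxygen, linking C1 to O3.

O3 is the atom handed over: it gives up both of its bonds in the peracid and takes up two new ones, to C2 and to C10. H3 stays within the peracid part, passing from O3 to O9. In that same carboxyl unit, O6-C1 rises to a double bond and C1-O9 drops to a single bond. On the alkene side, C2-C10 drops to a single bond. The transition state in this calculation has the ketone's carbonyl group s-cis to the reacting C2-C10 double bond.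

New in the products are a three-membered ring of C2, C10 and O3 in the epoxide `O=C([C@H:10]1[CH2:2][O:3]1)C(F)(F)F`, where C10 is a stereocentre as drawn and still bears the ketone, and the hydroxyl group of O9 and the former H3 in trifluoroacetic acid, `O=C(O)C(F)(F)F`.

Both barriers count from the separated molecules, at B3LYP-D3(BJ)/def2-SVP, with geometries and harmonic frequencies of that level, as ideal gases at 298.15 K and 1 atm each; in this class two molecules meet at the saddle point. Added here are the changes in zero-point energy and thermal enthalpy and the entropy term, which is minus the temperature times the change in entropy. This reaction's barrier: 13.0 kcal/mol in electronic energy, 23.9 kcal/mol in free energy; the correction is +10.9 kcal/mol. The entropy term alone comes to +11.0 kcal/mol: at the saddle point two molecules move as one unit, and free motion has turned into vibration. Four in five of 177 counted reactions of the class show a correction from +10.2 kcal/mol to +11.8 kcal/mol, median +10.8 kcal/mol; here it lies inside that range. What to try on a further reaction of the class: add 10.8 kcal/mol, allow a margin of 1.0 kcal/mol; at least four cases in five stayed inside that. For this reaction the sum is 23.8 kcal/mol, the computed barrier 23.9 kcal/mol: a gap of 0.1 kcal/mol, inside the margin.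

How often such an estimate holds was counted on some computed cases of the class; for further cases it may hold less often.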